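Let us put both reactions on the board and look at what sits around the reacting atoms. The 2-furyl member is `C[C:10](=[O:2])[C:4](c1ccco1)=[C:8]=[O:9].C[C:1]#[C:7]C>>C[c:10]1[o:2][c:1](C)[c:7](C)[c:8](=[O:9])[c:4]1-c1ccco1`, and the 1,3-dioxolan-2-yl member is `C[C:10](=[O:2])[C:4](C1OCCO1)=[C:8]=[O:9].C[C:1]#[C:7]C>>C[c:10]1[o:2][c:1](C)[c:7](C)[c:8](=[O:9])[c:4]1C1OCCO1`. Two bonds form in each, O2-C1 and C8-C7, and a ring closes. C10 carries a methyl group and O2, C8 carries O9, and C1 and C7 each carry a methyl group. The one change is the group on C4. C4 takes no new partner, but it stands between C10 and C8, and C8 is one of the two atoms of the C8-C7 bond that forms.

What would we expect from these structures alone? The forecaster reasoned that the alkyne would donate into a low empty orbital of its partner. The forecaster argued that a lower empty orbital should mean a lower barrier. The forecaster judged that electronics should decide. The forecaster expected the 2-furyl group to conjugate with its neighbours and to push electron density into them, which should raise the empty orbital. That group should also lose part of its conjugation on the way to the transition state. The forecaster pictured the 1,3-dioxolan-2-yl group as unable to conjugate and as withdrawing electrons through its bonds, and it reasoned that this should lower the empty orbital. The forecaster therefore expected the 1,3-dioxolan-2-yl member to have the lower barrier, and it also guessed the size of the gap.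

The level is ωB97M-V/def2-TZVP//B3LYP-D3(BJ)/def2-SVP in the gas phase and the energies are given in electronic energy, unless something else is named; a barrier is counted from the complex of the two partners. The blind forecast that the 1,3-dioxolan-2-yl member would have the lower barrier does not hold: the barrier in electronic energy above the complex of the two partners at ωB97M-V/def2-TZVP//B3LYP-D3(BJ)/def2-SVP in the gas phase for the 2-furyl member, 26.6 kcal/mol, is lower than that for the 1,3-dioxolan-2-yl member, 28.8 kcal/mol. As for the size of the gap, the blind forecast of 2.0 kcal/mol for the gap by which the 1,3-dioxolan-2-yl member would lie below the other, both barriers taken in electronic energy above the complex of the two partners at ωB97M-V/def2-TZVP//B3LYP-D3(BJ)/def2-SVP in the gas phase, came out 4.2 kcal/mol too large. Swapping the group on C4, we find that the barrier in electronic energy above the complex of the two partners at ωB97M-V/def2-TZVP//B3LYP-D3(BJ)/def2-SVP in the gas phase of the 2-furyl member lies 2.2 kcal/mol below that of the 1,3-dioxolan-2-yl member.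

Now we turn to the saddle points. C8 is the neighbour of C4 that takes up a new bond. We begin our questions with C8-C7. C8-C7 at the transition state of the 1,3-dioxolan-2-yl member, 1.94 Å, is longer than that bond at the transition state of the 2-furyl member, 1.82 Å. The other new bond is O2-C1. O2-C1 at the transition state of the 2-furyl member, 2.49 Å, is longer than that bond at the transition state of the 1,3-dioxolan-2-yl member, 2.31 Å.

The bond orders are of Wiberg's kind, in the IAO basis, at B3LYP-D3(BJ)/def2-SVP. How far have the two forming bonds come? The mean share of their change in bond order that the two forming bonds have made at the transition state of the 1,3-dioxolan-2-yl member, 27%, and that at the transition state of the 2-furyl member, 26%, are about the same. And within each member? C8-C7 is further along than O2-C1 at the transition state of the 2-furyl member, and at the transition state of the 1,3-dioxolan-2-yl member, C8-C7 is further along than O2-C1. How evenly do the two bonds move? The synchronicity at the transition state of the 2-furyl member, 0.22, is smaller than that at the transition state of the 1,3-dioxolan-2-yl member, 0.47. Where do the saddle points sit on the path? The transition state is early in both members.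

We still have the far end of the path to write down. There, the reaction energy in electronic energy between the minima at the two ends of the path at ωB97M-V/def2-TZVP//B3LYP-D3(BJ)/def2-SVP in the gas phase for the 2-furyl member, -51.6 kcal/mol, is lower than that for the 1,3-dioxolan-2-yl member, -49.5 kcal/mol.

And the C8-C7 distance at the transition state, how does it go along with the barrier?

In this pair the lower barrier in electronic energy above the complex of the two partners at ωB97M-V/def2-TZVP//B3LYP-D3(BJ)/def2-SVP in the gas phase goes with the shorter C8-C7 distance at the transition state.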